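`C[Si](C)(C)[C@H:4]1[CH:1]=[C:8](C(F)(F)F)[O:3]1>>C[Si](C)(C)/[CH:4]=[CH:1]/[C:8](C(F)(F)F)=[O:3]`

`CC(=O)c1ccc([C@H:4]2[CH:1]=[C:8](C(F)(F)F)[O:3]2)cc1>>CC(=O)c1ccc(/[CH:4]=[CH:1]/[C:8](C(F)(F)F)=[O:3])cc1`

The pair shown is made of two reactions of a single class: from left to right as drawn, a four-electron ring opening of a 2H-oxete each time.

The group on C4 is the single change between the two structures. The trimethylsilyl member has a silicon atom bearing three methyl groups bonded to C4. The 4-acetylphenyl member has a benzene ring bonded to C4 through one ring carbon, with an acetyl group on the ring carbon opposite that attachment.

The left-hand side of each reaction is a four-membered ring with one oxygen atom in it. Its atoms are C4, C1, C8 and O3, joined in that order and closed by the bond between O3 and C4, with the double bond of the ring at C8-C1 and a trifluoromethyl group on C8. The right-hand side of each reaction is an open chain with its atoms in the order C4, C1, C8, O3, and O3 stands at the end of the chain as a ketone oxygen on C8.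

For both reactions, O3-C4 breaks. O3-C8 rises to a double bond. C1-C4 rises to a double bond. C8-C1 drops to a single bond.

On the left-hand side the changed group stands on C4, the ring carbon bonded to O3 and C1. On the right-hand side it stands on the same C4, at the end of the chain and on the new double bond to C1. In both members, then, the changed group is attached directly to an atom whose bonds change, and the acetyl group of the 4-acetylphenyl member lies further off, across the benzene ring.

Which member has the lower, that is the more negative, reaction energy is said only for differences above 1.0 kcal/mol; the same structures, those optimised in the gas phase, are used in both media; right-hand side less left-hand side, taken between the reactant and the product, each at its lowest located minimum: that is either member's reaction energy; neither the kind of energy nor the level changes: each number is an electronic reaction energy at B3LYP-D3(BJ)/def2-SVP.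

For the reaction energy in the gas phase the calculation returns -27.7 kcal/mol for the trimethylsilyl member and -32.8 kcal/mol for the 4-acetylphenyl member: a difference of 5.1 kcal/mol, and the 4-acetylphenyl member lies lower.

Taken in a conductor-like polarizable continuum model of acetonitrile, the reaction energy is -28.2 kcal/mol in the trimethylsilyl member's case and -34.0 kcal/mol in the 4-acetylphenyl member's; the two differ by 5.8 kcal/mol, with the 4-acetylphenyl member the lower.

The difference, the 4-acetylphenyl member's reaction energy less the trimethylsilyl member's, is itself a reaction energy: that of a formal exchange, the 4-acetylphenyl member's reaction run forwards and the trimethylsilyl member's run backwards.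

On going from the gas phase to the conductor-like model of acetonitrile the reaction energy of the trimethylsilyl member shifts by -0.5 kcal/mol, the one of the 4-acetylphenyl member by -1.2 kcal/mol; the difference reads -5.1 kcal/mol in the gas phase and -5.8 kcal/mol in the conductor-like model of acetonitrile and so changes by 0.7 kcal/mol.

Within the class (368 counted pairs from 264 reactions), the median shift of a reaction energy is 1.0 kcal/mol in size, the median change of a difference 0.6 kcal/mol; eight in ten differences change by 1.1 kcal/mol or less; of 303 pairs with a lower member in the gas phase, that member is still the lower in the conductor-like model of acetonitrile in 289, the other one in none, and the call is too close in 14; this pair was itself counted.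

Looking ahead to the next pair of this class, take the difference in the conductor-like model of acetonitrile to be its value in the gas phase: within 1.1 kcal/mol of that value eight times out of ten; the ranking is kept in 289 of 303 ranked pairs; single reaction energies are shifted more, but less than twice as much: 1.0 kcal/mol against 0.6 kcal/mol in the median; agreement between the two settings is counted; the accuracy of the continuum model is a separate matter.

Carried over unchanged, this pair's difference would be off by 0.7 kcal/mol, within the 1.1 kcal/mol allowed; the ranking is the same both times: the 4-acetylphenyl member lies lower in the gas phase and in the conductor-like model of acetonitrile.

How often such an estimate holds was counted on some computed cases of the class; for further cases it may hold less often.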